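The groups beside the reacting atoms can be read off the step as drawn, `FC(F)(F)[C:9](=[NH:4])[O:7][CH2:1]/[CH:5]=[CH:6]\c1ccc(Cl)cc1>>FC(F)(F)[C:9]([NH:4][C@@H:6](c1ccc(Cl)cc1)[CH:5]=[CH2:1])=[O:7]`: a trifluoromethyl group sits on C9, and a para-chlorophenyl group sits on C6. The step drawn here, read from left to right, is a [3,3]-sigmatropic rearrangement of an allylic imidate to an amide (the Overman type). In the reactant, C9 carries N4 through a double bond and O7 through a single bond, in addition to its trifluoromethyl group. N4 bears one hydrogen and has no other substituent. O7 links C9 to C1, a methylene carbon joined to C5. C5 and C6 share a carbon-carbon double bond, each of them bears one hydrogen, and the drawing places C1 and the aryl ring cis across that bond. The six atoms N4, C9, O7, C1, C5 and C6 form an open chain in this molecule, with N4 and C6 at its two ends. The product is an isomer of the reactant and an amide. Its nitrogen, N4, is bonded to one hydrogen, to C9 and to C6. C6 is a stereocentre, drawn as one configuration, and its four partners are hydrogen, N4, the aryl ring and C5. C5 belongs to a vinyl group that ends in C1. Among the single bonds, N4-C6 is new and O7-C1 is gone. C9-O7 rises to a double bond, and N4-C9 drops to a single bond. C1-C5 rises to a double bond, and C5-C6 drops to a single bond. The comparison is of electronic energies in the gas phase; the two levels differ in how the energy is computed, not in the structures: the geometries are those of B3LYP-D3(BJ)/def2-SVP; each reaction energy is taken between the reactant and the product, each at its lowest located minimum. From B3LYP-D3(BJ)/def2-SVP to ωB97M-V/def2-TZVP this step's reaction energy goes from -15.7 kcal/mol to -15.3 kcal/mol; that is a shift of +0.4 kcal/mol. For this class (279 counted steps), the median shift is +2.6 kcal/mol and eight of ten fall between +0.6 kcal/mol and +4.7 kcal/mol; this step is among those counted and lies under that span. On a further step of the class, the class's rule gives that step's reaction energy at ωB97M-V/def2-TZVP as the one at B3LYP-D3(BJ)/def2-SVP plus 2.6 kcal/mol, usually to within 2.1 kcal/mol, as far as that span reaches from the median; that margin is on the change of level alone. Applied to this step, the rule turns -15.7 kcal/mol into -13.1 kcal/mol (plus 2.6 kcal/mol), where ωB97M-V/def2-TZVP gives -15.3 kcal/mol; the two values lie 2.2 kcal/mol apart, outside the margin.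

How often such an estimate holds was counted on some computed cases of the class; for further cases it may hold less often.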